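In `[CH2:5]=[S+:9][O-:7].C[C:4]#[C:8]C(F)F>>C[C:4]1=[C:8](C(F)F)[CH2:5][S:9][O:7]1` the bonds to make are C5-C8 and O7-C4, and the bonds that each give up one link are C5-S9 and C8-C4. The step drawn here, read from left to right, is a 1,3-dipolar cycloaddition of a sulfine (a thiocarbonyl oxide) to an alkyne.

The sulfine `[CH2:5]=[S+:9][O-:7]` is a chain of three heavy atoms: C5, S9 and O7, in that order. C5 is a methylene end, bearing two hydrogens and a double bond to S9. S9 stands in the middle, carries a formal positive charge and has no other substituent. O7 is the other end, bound to S9 by a single bond, and carries a formal negative charge. The reacting ends of this partner are C5 and O7, and S9 gains no new neighbour.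

The alkyne `C[C:4]#[C:8]C(F)F` brings the triple bond C8-C4. C4 bears a methyl group. C8 bears a difluoromethyl group, a carbon with one hydrogen and two fluorines. Neither alkyne carbon has a hydrogen of its own.

The labels fix the pairing as drawn: the methylene end C5 bonds to C8, the carbon with the difluoromethyl group, and O7 bonds to C4, the carbon with the methyl group. At the saddle point the reacting atoms form a ring of five atoms.

The product `C[C:4]1=[C:8](C(F)F)[CH2:5][S:9][O:7]1` is a five-membered ring holding sulfur and oxygen side by side. New in it are the single bonds C5-C8 and O7-C4. C8-C4 drops to a double bond, C5-S9 drops to a single bond, and the formal charges on S9 and O7 are gone.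

Gas phase, electronic energies, barriers from the complex of the two partners; the geometries come from B3LYP-D3(BJ)/def2-SVP. -2.5 kcal/mol: by so much this step's barrier moves from B3LYP/def2-SVP, 20.2 kcal/mol, to B3LYP-D3(BJ)/def2-SVP, 17.7 kcal/mol. The 42 steps of its class computed alike show -2.6 kcal/mol in the median for that change, eight of ten between -4.0 kcal/mol and -1.8 kcal/mol: this step lies inside that span. A next step of this class computed alike: its barrier at B3LYP/def2-SVP plus the class's median, give or take 1.4 kcal/mol, is what to expect at B3LYP-D3(BJ)/def2-SVP: it held in eight of ten or more of these steps. This step's own sum, 17.6 kcal/mol, misses its barrier at B3LYP-D3(BJ)/def2-SVP by 0.1 kcal/mol: within the allowance; taken as it is, the barrier at B3LYP/def2-SVP misses that at B3LYP-D3(BJ)/def2-SVP by 2.5 kcal/mol; this step is itself among the 42 steps counted.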